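Take the drawing and read off the groups around the reacting atoms: `Fc1ccc([Se@:3]([CH2:7][CH3:1])=[O:8])cc1>>[CH2:1]=[CH2:7].Fc1ccc([Se:3][OH:8])cc1`. The step drawn here, read from left to right, is a selenoxide syn elimination. What do you see on Se3? It has three partners: the oxygen O8, drawn with a double bond; C7, the methylene carbon of an ethyl group; and a benzene ring that bears a fluorine para to the selenium. And next to C7? There stands C1, a methyl carbon, and one of its hydrogens is named H1. To the right of the arrow you find two molecules: ethene, made of C1 and C7, and a selenenic acid, in which Se3 keeps the fluorinated ring and O8 now bears the former H1. Which bonds change? H1 passes from C1 to O8, so H1-C1 breaks and H1-O8 forms. C7-Se3 breaks as well, and the two-carbon unit leaves the selenium. C1-C7 rises to a double bond. What do you see at O8 in the product? It is drawn with a single bond to Se3, which also has lost the stereocentre mark it carries on the left. All barriers rest on electronic energies from B3LYP-D3(BJ)/def2-SVP; a barrier is counted from the reactant at its lowest located minimum; nothing was optimised in a solvent model: the gas-phase geometries are kept, and the energy in such a model is computed on them as they are. This step's barrier stands at 19.1 kcal/mol in the gas phase and at 21.9 kcal/mol in a conductor-like polarizable continuum model of acetonitrile, a shift of +2.8 kcal/mol with the change of medium. With 134 steps of this class counted, eight of ten shifts lie from +0.8 kcal/mol to +3.0 kcal/mol, around a median of +2.1 kcal/mol; this step belongs to those counted and lies within that span. Should a further step of the class come up, the barrier in the gas phase plus 2.1 kcal/mol serves as the estimate of the one in the conductor-like model of acetonitrile, plus or minus 1.3 kcal/mol (so far does the span reach from its median); that margin is on the change of medium alone; at 1.3 kcal/mol the margin is over half of the median's 2.1 kcal/mol: the rule says which way the barrier shifts rather than how far. For the step at hand, 19.1 kcal/mol plus 2.1 kcal/mol gives 21.2 kcal/mol, beside 21.9 kcal/mol computed in the conductor-like model of acetonitrile; the gap, 0.7 kcal/mol, lies inside the margin; had nothing been added, 2.8 kcal/mol would lie between the two. With the geometries unchanged, a better level, ωB97M-V/def2-TZVP, gives this step a gas-phase barrier of 26.9 kcal/mol.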